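The diene `Cl/[CH:4]=[CH:2]\[CH:5]=[CH2:9]` carries a chlorine on its terminal carbon C4, and the chlorine and C5 stand cis across the double bond between C2 and C4. Its other terminus, C9, is a bare methylene end, and the inner carbons C2 and C5 carry only hydrogen. The dienophile `CNC(=O)[CH:6]=[CH2:3]` has a methylamide group on C6, attached through the carbonyl carbon, while C3 is a methylene end. One reacting atom of each molecule thus bears the substituent, and the other reacting atom bears none. Two bonds must form, and the ends of the two molecules can meet in two ways. In the meta paths C9-C6 and C4-C3 form, and the new ring then joins the chlorine-bearing and amide-bearing carbons through C3. In the ortho paths C9-C3 and C4-C6 form, and those two carbons end up bonded to each other. Each of these two connectivities comes as an exo and an endo path. All four share the remaining changes: C5-C2 rises to a double bond, while C9-C5, C2-C4 and C6-C3 drop to single bonds. At each transition state the reacting atoms form a ring of six atoms, with the diene s-cis. The exo meta path leads to `CNC(=O)[C@@H:6]1[CH2:9][CH:5]=[CH:2][C@H:4](Cl)[CH2:3]1`, the endo meta path to `CNC(=O)[C@@H:6]1[CH2:9][CH:5]=[CH:2][C@@H:4](Cl)[CH2:3]1`, the exo ortho path to `CNC(=O)[C@H:6]1[CH2:3][CH2:9][CH:5]=[CH:2][C@H:4]1Cl` and the endo ortho path to `CNC(=O)[C@@H:6]1[CH2:3][CH2:9][CH:5]=[CH:2][C@H:4]1Cl`. Each product has a ring of six atoms, and the four differ in connectivity or in the relative arrangement at C4 and C6.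

The forecaster reasoned that the chlorine would donate lone-pair density into the diene and make C9 the more nucleophilic end. The forecaster thought that the amide carbonyl would make C3 the more electrophilic end of the dienophile. The best orbital match should then pair C9 with C3 and C4 with C6, and both ortho paths should lie below both meta paths. The forecaster argued that the cis chlorine would be forced to the inside of the s-cis diene, where an endo amide would suffer repulsion. The forecaster judged that the exo arrangement would escape this repulsion. The forecaster expected that the barriers would rise in the order exo ortho, endo ortho, exo meta, endo meta. Barriers are counted from the separated molecules; unless something else is named they are given in electronic energy, in the gas phase, at ωB97M-V/def2-TZVP//B3LYP-D3(BJ)/def2-SVP. The blind forecast that the barriers would rise in the order the exo ortho path, the endo ortho path, the exo meta path and the endo meta path does not hold: in rising order of the barrier in electronic energy above the separated molecules at ωB97M-V/def2-TZVP//B3LYP-D3(BJ)/def2-SVP in the gas phase: the endo ortho path, 22.7 kcal/mol, and the endo meta path, 23.2 kcal/mol, about the same; the exo meta path, 25.5 kcal/mol, and the exo ortho path, 25.7 kcal/mol, about the same.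

Next come the gaps between the paths. The barrier in electronic energy above the separated molecules at ωB97M-V/def2-TZVP//B3LYP-D3(BJ)/def2-SVP in the gas phase of the endo ortho path and that of the endo meta path lie 0.5 kcal/mol apart, which counts as about the same. The endo ortho path and the endo meta path lie too close to name a winner. Each exo path can now be set against the endo ortho path. The barrier in electronic energy above the separated molecules at ωB97M-V/def2-TZVP//B3LYP-D3(BJ)/def2-SVP in the gas phase of the exo ortho path lies 3.0 kcal/mol above that of the endo ortho path. The barrier in electronic energy above the separated molecules at ωB97M-V/def2-TZVP//B3LYP-D3(BJ)/def2-SVP in the gas phase of the exo meta path lies 2.8 kcal/mol above that of the endo ortho path. Across the series there is a range of 3.0 kcal/mol between the lowest and the highest value of the barrier in electronic energy above the separated molecules at ωB97M-V/def2-TZVP//B3LYP-D3(BJ)/def2-SVP in the gas phase in the series.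

A second set of barriers belongs to the geometries themselves. For the meta pair there is a barrier on the exo meta path of 18.3 kcal/mol in electronic energy above the separated molecules at B3LYP-D3(BJ)/def2-SVP in the gas phase. Beside it stands a barrier on the endo meta path of 16.0 kcal/mol in electronic energy above the separated molecules at B3LYP-D3(BJ)/def2-SVP in the gas phase. The ortho pair has a barrier on the exo ortho path of 18.1 kcal/mol in electronic energy above the separated molecules at B3LYP-D3(BJ)/def2-SVP in the gas phase. Beside that stands a barrier on the endo ortho path of 15.3 kcal/mol in electronic energy above the separated molecules at B3LYP-D3(BJ)/def2-SVP in the gas phase.

The saddle points themselves come next. For these structures, the charges are IAO charges and the bond orders are of Wiberg's kind, in the IAO basis, at B3LYP-D3(BJ)/def2-SVP. The transition state is early in all four paths. Each path can now be followed to its saddle point, starting from the meta pair. The two forming bonds have made 35% of their change in bond order on average at the transition state of the exo meta path, with a synchronicity of 0.88 at the transition state of the exo meta path. The two forming bonds have made 35% of their change in bond order on average at the transition state of the endo meta path, alongside a synchronicity of 0.83 at the transition state of the endo meta path. The ortho pair comes next. The two forming bonds have made 37% of their change in bond order on average at the transition state of the exo ortho path, with a synchronicity of 0.78 at the transition state of the exo ortho path. At the transition state of the exo ortho path, C4-C6 is less advanced than C9-C3. The two forming bonds have made 36% of their change in bond order on average at the transition state of the endo ortho path, alongside a synchronicity of 0.82 at the transition state of the endo ortho path.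

The charges on the carbon that bears the chlorine can be set side by side. The meta pair shows C4 with a charge of -0.12 e at the transition state of the exo meta path and C4 with a charge of -0.12 e at the transition state of the endo meta path. The ortho pair shows C4 with a charge of -0.15 e at the transition state of the exo ortho path and C4 with a charge of -0.14 e at the transition state of the endo ortho path.

Each path ends in its own product. In the meta pair one finds a reaction energy of -46.9 kcal/mol in electronic energy between the separate, relaxed molecules of the two sides at ωB97M-V/def2-TZVP//B3LYP-D3(BJ)/def2-SVP in the gas phase on the exo meta path. Next comes a reaction energy of -49.0 kcal/mol in electronic energy between the separate, relaxed molecules of the two sides at ωB97M-V/def2-TZVP//B3LYP-D3(BJ)/def2-SVP in the gas phase on the endo meta path. The ortho pair has a reaction energy of -47.6 kcal/mol in electronic energy between the separate, relaxed molecules of the two sides at ωB97M-V/def2-TZVP//B3LYP-D3(BJ)/def2-SVP in the gas phase on the exo ortho path. Next comes a reaction energy of -48.5 kcal/mol in electronic energy between the separate, relaxed molecules of the two sides at ωB97M-V/def2-TZVP//B3LYP-D3(BJ)/def2-SVP in the gas phase on the endo ortho path. Does the reaction energy go along with the barrier here? Among the four paths, in every pair that differs in both, the lower barrier in electronic energy above the separated molecules at ωB97M-V/def2-TZVP//B3LYP-D3(BJ)/def2-SVP in the gas phase goes with the lower reaction energy between the separate, relaxed molecules of the two sides; in one further pair the barrier differs though the reaction energy does not.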